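`CCOc1cc[c:2]([O:6][C:3](SC)=[S:5])cc1>>CCOc1cc[c:2]([S:5][C:3](SC)=[O:6])cc1`

`CS[C:3](=[S:5])[O:6][c:2]1ccccc1>>CS[C:3]([S:5][c:2]1ccccc1)=[O:6]`

Read from left to right, both reactions drawn here are of one class: each is a 1,3 shift of an aryl group from oxygen to sulfur in O-aryl thiono compounds.

Both reactions share one reacting chain of four atoms: a ring carbon, C2, is bonded to the oxygen O6, O6 to the thiocarbonyl carbon C3, and C3 by a double bond to the sulfur S5. A methylsulfanyl group also stands on C3 and stays there. Each reactant is a dithiocarbonate that carries its aryl group on oxygen. In both members, the new bond C2-S5 forms and the bond C2-O6 breaks, which carries the aryl group from O6 to S5. Within the chain, O6-C3 rises to a double bond and C3-S5 drops to a single bond. The one group that is changed sits on the ring carbon para to C2: the ethoxy member has an ethoxy group there, attached through its oxygen, and the hydrogen member has a hydrogen atom. That ring carbon lies three ring bonds from C2, further off than any neighbour of a reacting atom. The products are dithiocarbonates with a carbonyl group at C3, O6 as its oxygen, and the aryl group on S5: para-ethoxyphenyl in the ethoxy member, phenyl in the hydrogen member.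

Both kinds of energy rest on the geometries computed at B3LYP-D3(BJ)/def2-SVP, and the harmonic frequencies are computed there too; at 1.0 kcal/mol or less a gap counts as too close to call; either member's barrier starts from the reactant at its lowest located minimum; the numbers compared are barriers at B3LYP-D3(BJ)/def2-SVP in the gas phase; a free energy here means 298.15 K and an ideal gas at 1 atm for every molecule.

In electronic energy one finds a barrier of 42.4 kcal/mol for the ethoxy member and of 40.4 kcal/mol for the hydrogen member; between the two lies a gap of 2.0 kcal/mol, the hydrogen member being the lower.

The ethoxy member's barrier stands at 41.5 kcal/mol and the hydrogen member's at 39.5 kcal/mol in free energy; between the two lies a gap of 2.0 kcal/mol, the hydrogen member being the lower.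

The ethoxy member's barrier moves by -0.9 kcal/mol from electronic energy to free energy, the hydrogen member's by -0.9 kcal/mol; the gap, the hydrogen member's barrier less the ethoxy member's, stays at -2.0 kcal/mol: unchanged to the tenth.

Across 177 counted pairs of 162 reactions in this class, a barrier's move has a median size of 1.4 kcal/mol, a gap's move one of 0.3 kcal/mol, and eight of ten gaps move by no more than 0.6 kcal/mol; the order that is called in electronic energy, in 48 pairs, stands in free energy in 34, is turned round in none and is too close to call in 14; this pair is one of those counted.

For a further pair of this class, the gap in electronic energy stands for the gap in free energy, give or take 0.6 kcal/mol in eight cases of ten; the barriers themselves move at least twice as far: 1.4 kcal/mol in the median against 0.3 kcal/mol; none of these numbers says how accurate the harmonic treatment is.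

Here the gap moves by 0.0 kcal/mol, which is within the allowance of 0.6 kcal/mol; the hydrogen member has the lower barrier in electronic energy and in free energy alike: the order holds.

How often such an estimate holds was counted on some computed cases of the class; for further cases it may hold less often.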